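Exam question: which bonds change in the step `[H]/N=[C:8](\N)[NH:3]/[C:7](C)=[N:2]/C>>[H]/N=[C:8](\N)[N:2](C)/[C:7](C)=[N:3]/[H]`, and what does the calculation give for its barrier in two kinds of calculation, and where does this step stand among the steps classed with it?

Bond N2-C8 has to form and bond C8-N3 has to break. The steps classed with this one are steps that start from one molecule, taken from two public data sets and computed anew; they share one pattern of bonds with it: a carbon-nitrogen bond forms, a carbon-nitrogen bond breaks, a carbon-nitrogen single bond becomes a double bond and a carbon-nitrogen double bond becomes a single bond. The class takes in which changing bonds share an atom and leaves out all else in a structure; in size the members go up to 9 non-hydrogen atoms.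

The reactant is an open chain in which N3 bears one hydrogen and links C8 to C7. C8 carries an amino group and a second nitrogen, which is doubly bonded to it and bears a hydrogen. C7 carries a methyl group and is doubly bonded to N2, and N2 bears a methyl group of its own. N2 and C8 are linked in the reactant through C7 and N3 alone. At the saddle point the reacting atoms N2, C7, N3 and C8 form a ring of four atoms. C7-N3 rises to a double bond and N2-C7 drops to a single bond. The product is again an open chain, and what is new in it is the link from N2 to C8: N2 now bears its methyl group, C7 and C8, while N3 bears one hydrogen and its double bond to C7.

Both barriers are electronic energies in the gas phase, counted from the minimum at the reactant end of the path, on geometries from B3LYP-D3(BJ)/def2-SVP. -3.4 kcal/mol: by so much this step's barrier moves from B3LYP-D3(BJ)/def2-SVP, 60.6 kcal/mol, to ωB97M-V/def2-TZVP, 57.2 kcal/mol. In its class, 83 steps computed alike, the same change comes to -0.6 kcal/mol in the median and to between -2.2 kcal/mol and +4.5 kcal/mol in eight of ten: this step lies under the lower end of that span. Here the allowance outweighs the class's median move, -0.6 kcal/mol; take the barrier at B3LYP-D3(BJ)/def2-SVP of a next step computed alike and add the median of its class; the barrier at ωB97M-V/def2-TZVP should lie within 5.1 kcal/mol of that: of the steps counted, eight of ten or more bear that out. Left as it stands, this step's 60.6 kcal/mol at B3LYP-D3(BJ)/def2-SVP lies 3.4 kcal/mol from its barrier at ωB97M-V/def2-TZVP; adding the median gives 60.0 kcal/mol and leaves 2.8 kcal/mol: within the allowance; that allowance is the span's longer side from the median: a step can lie beyond the end nearer the median and within the allowance. This step belongs to the 83 steps counted.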